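`C[C:6](=[CH2:8])[C:1](F)=[CH2:5].COC[CH:7]=[O:3]`

Notes to self, hetero-Diels-Alder entry. The bonds change in a ring of six atoms at the saddle point: C8, C6, C1, C5 from the diene, O3 and C7 from the aldehyde, and the approach is endo. The diene is `[CH2:8]=[C:6](C)[C:1](=[CH2:5])F`, with a methyl group on C6 and fluorine on C1; both of its ends, C8 and C5, are methylene carbons. The partner is `COC[CH:7]=[O:3]`, whose carbonyl carbon C7 carries the methoxymethyl arm. With labels: `C[C:6](=[CH2:8])[C:1](F)=[CH2:5].COC[CH:7]=[O:3]>>COC[C@H:7]1[CH2:8][C:6](C)=[C:1](F)[CH2:5][O:3]1`.

Reading the drawn structures: C8-C7 forms and C5-O3 forms. C8-C6 drops to a single bond, C1-C5 drops to a single bond, and C7-O3 drops to a single bond. C6-C1 rises to a double bond. The product `COC[C@H:7]1[CH2:8][C:6](C)=[C:1](F)[CH2:5][O:3]1` is a ring with one oxygen, and C7 becomes a stereocentre.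

All stationary points, meaning the saddle point and the minima on both sides, were optimised at B3LYP-D3(BJ)/def2-SVP in the gas phase. Every other level below is a single point on those structures.

Questions to keep in view. How high is the barrier at the level of the geometries? What does the number become when the dispersion term is left out? What does it become with the other basis set?

Convention before any energy: unless something else is named, an energy here is an electronic energy at B3LYP-D3(BJ)/def2-SVP in the gas phase, and a barrier is counted from the separated molecules.

For the climb itself, keeping the structures of the saddle point and of the minima on both sides as B3LYP-D3(BJ)/def2-SVP gave them, the barrier in electronic energy above the separated molecules in the gas phase is 17.9 kcal/mol at B3LYP-D3(BJ)/def2-SVP, 25.6 kcal/mol at B3LYP/def2-SVP and 17.4 kcal/mol at B3LYP-D3(BJ)/6-31G(d). The reaction energy at the level of the geometries appears as a reaction energy in electronic energy between the separate, relaxed molecules of the two sides at B3LYP-D3(BJ)/def2-SVP in the gas phase that comes to -29.2 kcal/mol.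

Now the level that has no dispersion term. On the barrier side, at B3LYP-D3(BJ)/def2-SVP, in electronic energy, the D3(BJ) dispersion term lowers the barrier, counted from the separated molecules, by 7.7 kcal/mol. For the reaction as a whole this level has a reaction energy in electronic energy between the separate, relaxed molecules of the two sides at B3LYP/def2-SVP//B3LYP-D3(BJ)/def2-SVP in the gas phase that comes to -23.4 kcal/mol.

Then the change of basis set, dispersion term kept. The single points yield a reaction energy in electronic energy between the separate, relaxed molecules of the two sides at B3LYP-D3(BJ)/6-31G(d)//B3LYP-D3(BJ)/def2-SVP in the gas phase that comes to -28.8 kcal/mol. As for the barrier, going from B3LYP-D3(BJ)/def2-SVP to B3LYP-D3(BJ)/6-31G(d)//B3LYP-D3(BJ)/def2-SVP, in electronic energy in the gas phase, moves the barrier, counted from the separated molecules, by 0.5 kcal/mol, which counts as about the same.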